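`C[c:2]1[n:4][n:9](-c2cccc([N+](=O)[O-])c2)[c:1](=O)[o:7]1`

The bonds at stake are C2-O7 and N9-C1, both within the ring of the reactant, and their atom labels stand on the reaction as drawn: `C[c:2]1[n:4][n:9](-c2cccc([N+](=O)[O-])c2)[c:1](=O)[o:7]1>>C[C:2]#[N+:4][N-:9]c1cccc([N+](=O)[O-])c1.O=[C:1]=[O:7]`. The step drawn here, read from left to right, is a loss of carbon dioxide from a 1,3,4-oxadiazol-2(3H)-one to a nitrile imine.

The reactant, `C[c:2]1[n:4][n:9](-c2cccc([N+](=O)[O-])c2)[c:1](=O)[o:7]1`, holds a five-membered ring made up of C2, N4, N9, C1 and O7, of which three ring atoms are heteroatoms. C2 carries a methyl group and is bonded to N4 and O7 within the ring. N9 carries a phenyl ring, and the nitro group on that phenyl ring stands meta to the carbon bonded to N9. C1 lies between N9 and O7 and bears an exocyclic carbonyl oxygen. No atom of the ring carries a formal charge as drawn.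

Two bonds break and none forms. C2-O7 breaks, which parts O7 from C2. N9-C1 breaks, which parts C1 from N9. The atoms C1 and O7 and the carbonyl oxygen make up the smaller product, `O=[C:1]=[O:7]`, in which C1-O7 rises to a double bond and C1 has a double bond to each oxygen. The other product, `C[C:2]#[N+:4][N-:9]c1cccc([N+](=O)[O-])c1`, is an open chain with C2, N4 and N9 in a row. C2-N4 is a triple bond in this chain. N4 carries a formal positive charge, and N9, at the end of the chain, carries a formal negative charge.

Every structure stays as optimised in the gas phase; a solvent model changes the energy alone; the barriers told here are electronic energies, all at B3LYP-D3(BJ)/def2-SVP; as its zero a barrier has the reactant at its lowest located minimum. The barrier of this step is 49.3 kcal/mol in a conductor-like polarizable continuum model of acetonitrile, 49.5 kcal/mol in the SMD (solvation model based on density) continuum model of acetonitrile: a change of +0.2 kcal/mol. Among the steps counted for the class, 111 in all, this change of model moves the barrier by +0.5 kcal/mol in the median; +0.2 kcal/mol to +0.8 kcal/mol covers eight of ten steps; this step, itself counted, lies at the lower edge of that span. If a further step of this class is in question, the estimate of the barrier in the SMD model of acetonitrile is the value in the conductor-like model of acetonitrile plus 0.5 kcal/mol; that estimate has a margin of 0.3 kcal/mol, the farthest that the span runs from its median; the margin is on the shift alone, not on how true either model is; with 0.3 kcal/mol of margin on 0.5 kcal/mol, eight cases of ten share the sign of the shift, while its size runs from +0.2 kcal/mol to +0.8 kcal/mol. With this step's own numbers the rule reads 49.3 kcal/mol plus 0.5 kcal/mol, or 49.8 kcal/mol, and the calculation in the SMD model of acetonitrile has 49.5 kcal/mol; the gap, 0.3 kcal/mol, lies inside the margin; the barrier in the conductor-like model of acetonitrile, left as it is, lies 0.2 kcal/mol from the value computed in the SMD model of acetonitrile: nearer than the rule's estimate.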